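In `C/[N:7]=[N+:6](/C)[O-:8]` a methyl group sits on each nitrogen, and O8 is the negatively charged oxygen on the positively charged N6. In `[CH2:9]=[CH:5]C(=O)OC` the ester group stands on C5, and C9 is a methylene end. N7-C9 forms and O8-C5 forms, while N7-N6 and C9-C5 each drop to a single bond. The product `COC(=O)[C@@H:5]1[CH2:9][N:7](C)[N:6](C)[O:8]1` is a five-membered ring that holds O8, N6 and N7 in a row. The transition state in question is exo, with the ester carbonyl group s-cis to the reacting C9-C5 double bond.

The forecaster reasoned that the azoxy unit was a poor partner for this addition. It reasoned that the delocalised nitrogen-nitrogen-oxygen array had to distort strongly to reach the bonding geometry. The forecaster judged the acrylate to be a modest acceptor. The forecaster expected a barrier above that of a typical nitrone addition. The forecaster reasoned that the reaction should still run downhill, trading two pi bonds for two new single bonds. It expected the weak nitrogen-nitrogen and nitrogen-oxygen single bonds and the lost delocalisation of the azoxy unit to cut the energy released.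

Heights need a convention: the level is ωB97M-V/def2-TZVP//B3LYP-D3(BJ)/def2-SVP in the gas phase and the energies are given in electronic energy, unless something else is named; a barrier is counted from the separated molecules. The calculation arrives at a barrier in electronic energy above the separated molecules at ωB97M-V/def2-TZVP//B3LYP-D3(BJ)/def2-SVP in the gas phase that comes to 24.6 kcal/mol. The blind forecast of 27.0 kcal/mol for the barrier in electronic energy above the separated molecules at ωB97M-V/def2-TZVP//B3LYP-D3(BJ)/def2-SVP in the gas phase was 2.4 kcal/mol too high. For the step as a whole there is a reaction energy in electronic energy between the separate, relaxed molecules of the two sides at ωB97M-V/def2-TZVP//B3LYP-D3(BJ)/def2-SVP in the gas phase that comes to -15.0 kcal/mol. The blind forecast of -14.0 kcal/mol for the reaction energy in electronic energy between the separate, relaxed molecules of the two sides at ωB97M-V/def2-TZVP//B3LYP-D3(BJ)/def2-SVP in the gas phase was 1.0 kcal/mol too high, which counts as a hit.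

From where is the barrier counted? The same saddle point also carries a barrier in electronic energy above the complex of the two partners at ωB97M-V/def2-TZVP//B3LYP-D3(BJ)/def2-SVP in the gas phase that comes to 30.3 kcal/mol. The two starting points can be compared directly. Counted from the complex of the two partners the barrier in electronic energy at B3LYP-D3(BJ)/def2-SVP in the gas phase is 8.9 kcal/mol higher than counted from the separated molecules. The depth of the complex is no sharp number here: in a double-zeta basis close partners borrow each other's basis functions, and that lowers both the complex and the transition state by a few kcal/mol against the separated molecules.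

The next question is the level of theory, with the geometries left as they are. On the geometries optimised at B3LYP-D3(BJ)/def2-SVP, the saddle point's and those of the minima on both sides, the barrier in electronic energy above the separated molecules in the gas phase comes to 18.8 kcal/mol at B3LYP-D3(BJ)/def2-SVP, 18.3 kcal/mol at B3LYP-D3(BJ)/6-31G(d), 24.9 kcal/mol at M06-2X/def2-TZVP, 17.6 kcal/mol at PBE0-D3(BJ)/def2-SVP and 24.6 kcal/mol at ωB97M-V/def2-TZVP. Against the geometry's own level, going from B3LYP-D3(BJ)/def2-SVP to M06-2X/def2-TZVP//B3LYP-D3(BJ)/def2-SVP, in electronic energy in the gas phase, raises the barrier, counted from the separated molecules, by 6.1 kcal/mol. Going from B3LYP-D3(BJ)/def2-SVP to PBE0-D3(BJ)/def2-SVP//B3LYP-D3(BJ)/def2-SVP, in electronic energy in the gas phase, lowers the barrier, counted from the separated molecules, by 1.2 kcal/mol, and going from B3LYP-D3(BJ)/def2-SVP to B3LYP-D3(BJ)/6-31G(d)//B3LYP-D3(BJ)/def2-SVP, in electronic energy in the gas phase, moves the barrier, counted from the separated molecules, by 0.5 kcal/mol, which counts as about the same.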